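What happens to the barrier of this cycloaddition when the methyl group on the alkyne is replaced by a methylthio group?

Start with the drawing: `CC(C)(C)[C:5]#[N+:8][N-:9]C.C[C:4]#[CH:2]>>CC(C)(C)[c:5]1[n:8][n:9](C)[c:4](C)[cH:2]1`. In `C[N-:9][N+:8]#[C:5]C(C)(C)C`, a tert-butyl group sits on C5 and a methyl group sits on N9. In the alkyne `[CH:2]#[C:4]C`, C2 carries a hydrogen and C4 carries a methyl group. The second alkyne, `[CH:2]#[C:4]SC`, has a methylthio group on C4 and is otherwise the same. Two new bonds must form, C5-C2 and N9-C4, and they close a five-membered ring. The methyl member ends at `Cc1cc(C(C)(C)C)nn1C` and the methylthio member at `CSc1cc(C(C)(C)C)nn1C`. The group that changes therefore stands directly on an atom that gains a bond.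

From the structures one would expect the sulfur lone pair to conjugate with the triple bond and polarize it. The forecaster reasoned that positive charge would build on C4 and that sulfur would stabilize it by lone-pair donation. It also expected the sulfur alkyne to be softer and to bend toward the ring geometry at a smaller distortion penalty. A narrower frontier gap on the alkyne side should add to the stabilizing orbital interaction. The forecaster expected the methylthio member to have the lower barrier and guessed at the size of the gap.

Energies are given in electronic energy at ωB97M-V/def2-TZVP//B3LYP-D3(BJ)/def2-SVP in the gas phase and a barrier is counted from the complex of the two partners, unless something else is named. On the direction of the effect, the blind forecast that the methylthio member would have the lower barrier holds: the barrier in electronic energy above the complex of the two partners at ωB97M-V/def2-TZVP//B3LYP-D3(BJ)/def2-SVP in the gas phase for the methylthio member, 7.7 kcal/mol, is lower than that for the methyl member, 12.1 kcal/mol. The blind forecast of 2.5 kcal/mol for the gap by which the methylthio member would lie below the other, both barriers taken in electronic energy above the complex of the two partners at ωB97M-V/def2-TZVP//B3LYP-D3(BJ)/def2-SVP in the gas phase, came out 1.9 kcal/mol too small, which counts as a hit. Stated from one member to the other, the barrier in electronic energy above the complex of the two partners at ωB97M-V/def2-TZVP//B3LYP-D3(BJ)/def2-SVP in the gas phase of the methylthio member lies 4.4 kcal/mol below that of the methyl member.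

Now look at the transition states. The group stands on C4, and the bond to ask about next is N9-C4. N9-C4 at the transition state of the methylthio member, 2.54 Å, is longer than that bond at the transition state of the methyl member, 2.48 Å. The other new bond is C5-C2. By bond order is meant the Wiberg bond order in the IAO basis, at B3LYP-D3(BJ)/def2-SVP. The two members are about the same in the C5-C2 distance, the share of its change in bond order that C5-C2 has made and the share of its change in bond order that N9-C4 has made, all at the transition state. Within the methyl member, at the transition state of the methyl member, C5-C2 and N9-C4 are about equally far along. As for the position along the path, the transition state is early in both members. At the other end of the path, the reaction energy in electronic energy between the minima at the two ends of the path at ωB97M-V/def2-TZVP//B3LYP-D3(BJ)/def2-SVP in the gas phase for the methyl member, -108.0 kcal/mol, is higher than that for the methylthio member, -109.8 kcal/mol.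

How far does the effect hang on the level? The methyl member has a barrier of 10.3 kcal/mol in electronic energy above the complex of the two partners at B3LYP-D3(BJ)/def2-SVP in the gas phase for the methyl member. The methylthio member comes to a barrier of 5.4 kcal/mol in electronic energy above the complex of the two partners at B3LYP-D3(BJ)/def2-SVP in the gas phase for the methylthio member.

And how does the barrier go with the N9-C4 distance at the transition state?

In this pair the lower barrier in electronic energy above the complex of the two partners at ωB97M-V/def2-TZVP//B3LYP-D3(BJ)/def2-SVP in the gas phase goes with the longer N9-C4 distance at the transition state.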